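Both reactions join an acid carbonyl to the carbon-oxygen double bond of `N=C=O`. As drawn in `O[CH:1]=[O:3].N=[C:5]=[O:2]>>N=[C:5]1[O:2][CH:1](O)[O:3]1`, C1-O2 forms and O3-C5 forms, and a ring of four atoms results in the product. C1 carries a hydroxyl group in both members. The position that varies is the remaining site on C1, an atom that takes on a new bond: it bears hydrogen in `[O:3]=[CH:1]O` and an amino group in `N[C:1](=[O:3])O`. The amino group therefore sits directly on one reacting atom and next to O3.

From the structures alone, the forecaster reasoned that the amino lone pair would feed into the carbonyl. It thought that this would make O3 a somewhat readier partner for C5, but that it would leave C1 a poorer site for attack by O2. The forecaster judged the closure at C1 to be the demanding part of the ring formation. It also argued that a saturated C1 would give up the delocalisation of the carbamic acid. The hydrogen member was therefore expected to have the lower barrier, by a moderate margin.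

For the energies that follow, unless something else is named, an energy here is an electronic energy at ωB97M-V/def2-TZVP on geometries from B3LYP-D3(BJ)/def2-SVP in the gas phase, and a barrier is counted from the complex of the two partners. On the ranking of the two members: the blind forecast that the hydrogen member would have the lower barrier does not hold: the barrier in electronic energy above the complex of the two partners at ωB97M-V/def2-TZVP//B3LYP-D3(BJ)/def2-SVP in the gas phase for the amino member, 48.5 kcal/mol, is lower than that for the hydrogen member, 49.9 kcal/mol. As to the size of the difference, the blind forecast of 4.0 kcal/mol for the gap by which the hydrogen member would lie below the other, both barriers taken in electronic energy above the complex of the two partners at ωB97M-V/def2-TZVP//B3LYP-D3(BJ)/def2-SVP in the gas phase, came out 5.4 kcal/mol too large. Stated from one member to the other, the barrier in electronic energy above the complex of the two partners at ωB97M-V/def2-TZVP//B3LYP-D3(BJ)/def2-SVP in the gas phase of the amino member lies 1.4 kcal/mol below that of the hydrogen member.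

The varied group stands on C1. The bond to ask about at once is C1-O2, and in the optimised saddle points C1-O2 at the transition state of the hydrogen member, 1.88 Å, is shorter than that bond at the transition state of the amino member, 1.96 Å. For the other new bond, O3-C5 at the transition state of the hydrogen member, 1.69 Å, is longer than that bond at the transition state of the amino member, 1.53 Å. Within the amino member, O3-C5 at the transition state of the amino member, 1.53 Å, is shorter than C1-O2, 1.96 Å.

Distances are one view of the saddle point; for the other, bond orders are Wiberg bond orders in the IAO basis, at B3LYP-D3(BJ)/def2-SVP. By that count O3-C5 is further along than C1-O2 at the transition state of the amino member. On how evenly the bonds change, the synchronicity at the transition state of the hydrogen member, 0.89, is larger than that at the transition state of the amino member, 0.68. For the average advance of the two new bonds, the mean share of their change in bond order that the two forming bonds have made at the transition state of the hydrogen member, 45%, is smaller than that at the transition state of the amino member, 53%, and the transition state is central in both members. At the end of the step, the reaction energy in electronic energy between the minima at the two ends of the path at ωB97M-V/def2-TZVP//B3LYP-D3(BJ)/def2-SVP in the gas phase for the hydrogen member, 25.2 kcal/mol, is lower than that for the amino member, 35.5 kcal/mol.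

Which distance at the transition state goes with the lower barrier in this pair? In this pair the lower barrier in electronic energy above the complex of the two partners at ωB97M-V/def2-TZVP//B3LYP-D3(BJ)/def2-SVP in the gas phase goes with the longer C1-O2 distance at the transition state.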